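`N#Cc1c(-c2ccccc2)[n:6][c:8](-[c:9]2[c:5]3[cH:1]cccc3cc[cH:7]2)[n:4]([CH2:2]C(=O)O)c1=O`

How high is the barrier to turning the naphthalene about C9-C8 in this molecule? The answer begins with the drawing. `N#Cc1c(-c2ccccc2)[n:6][c:8](-[c:9]2[c:5]3[cH:1]cccc3cc[cH:7]2)[n:4]([CH2:2]C(=O)O)c1=O`

The pyrimidinone ring carries a cyano group, a phenyl group and a carbonyl group, and a carboxylic acid sits on its side chain. H1 is the hydrogen on the ring carbon attached to C5, and H2 belongs to the side chain. Start and end are drawn alike, and the only motion to follow is the turn about C9-C8. What happens here is a biaryl-type turn through the plane. Next to the axis, N4 bears a methylene carbon, N6 is bare, C5 belongs to a fused ring and C7 bears a hydrogen. In the flat form C5 lines up with N6, and C7 with N4. The origin of coordinates and energies is OrbMol v2, a neural network potential. A forecast from the drawing alone runs as follows.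

The forecaster saw that C8 had sharply different neighbours: N6 was bare and offered only a lone pair, while N4 carried a methylene that the adjacent carbonyl pressed toward C8. On the naphthyl side, the forecaster noted that H1 projected strongly toward the partner ring from its fused position, whereas H7 was an ordinary ortho hydrogen. The forecaster therefore placed the starting rings far from coplanar, almost perpendicular, with some conjugation holding them a little short of a right angle. The named flat form looked like the kinder of the planar passages, because H1 met only the lone pair of N6, a tight but partly attractive contact that seemed to cost little. The main penalty was thought to come from H7 pressing against the methylene on N4, much like the passage of a biaryl with a single ortho methyl group. The forecaster reasoned that the methylene could swing its acid out of plane and straddle H7 with its hydrogens, that both rings could splay at C8 and C9, and that regained conjugation could pay back a little, although any helpful contact of the acid in the twisted minimum would be lost. Adding these terms up, the forecaster settled on a moderate barrier.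

The calculation then followed the turn from the starting form to the final form. The potential was trained to match ωB97M-V with def2-TZVPD. The twist about C9-C8 moves from about 85° through 2° at the top of the barrier to about 70°. The guess of 74° for the twist at the start was about 11° too narrow. The torsion angle C5-C9-C8-N4 is -179° at the top of the barrier. Where C5 passes N6, H1···N6 closes to 2.07 Å at the top of the barrier, and where C7 passes N4, H7···H2 closes to 1.79 Å at the top of the barrier. In the starting form C9-C8 is 1.49 Å, at the top of the barrier 1.51 Å, in the final form 1.49 Å. The angle C9-C8-N6 runs from 119° in the starting form to 115° at the top of the barrier and to 118° in the final form. Gas-phase electronic energy is meant, measured from the first minimum. The computation shows a barrier of 17.4 kcal/mol. A single initial conformer lies behind the barrier. On the barrier the forecaster named 13.5 kcal/mol, which is 3.9 kcal/mol too low. The end lies at 0.9 kcal/mol against the start, which counts as level. The passage with C5 facing N4 was not computed.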